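Read `C/[N+:5]([CH2-:7])=[CH:9]/C.C[Se][CH:4]=[CH2:3]>>C[Se][C@@H:4]1[CH2:7][N:5](C)[C@@H:9](C)[CH2:3]1` for the bonds to be made: C9-C3 forms and C7-C4 forms. The step drawn here, read from left to right, is a 1,3-dipolar cycloaddition of an azomethine ylide to an alkene. The left side holds two molecules. In the ylide, N5 stands in the middle, with a methyl group of its own, a formal positive charge and a double bond to C9. C9 carries one hydrogen and a methyl group. The other neighbour of N5 is C7, a methylene end with the formal negative charge. In the alkene, a methylene end, C3, is doubly bonded to C4, and C4 carries one hydrogen and the methylseleno group. The right side is one neutral molecule, a ring of five atoms running N5, C7, C4, C3, C9. No bond is gone outright: C9-N5 drops to a single bond, and C3-C4 drops to a single bond. C4 and C9 are stereocentres in the product. All energies are electronic energies in the gas phase; a reaction energy is the difference between the separate, relaxed molecules of the two sides; one set of geometries, optimised at B3LYP-D3(BJ)/def2-SVP, serves both levels. From B3LYP/def2-SVP to B3LYP-D3(BJ)/def2-SVP this step's reaction energy goes from -59.0 kcal/mol to -65.8 kcal/mol; the shift is -6.8 kcal/mol. Among the 449 steps counted for this class, the shift has its median at -8.0 kcal/mol; -9.3 kcal/mol to -6.5 kcal/mol holds eight of ten; among those counted, this step lies inside that span. For a further step of this class, the estimate of the reaction energy at B3LYP-D3(BJ)/def2-SVP is the value at B3LYP/def2-SVP less 8.0 kcal/mol, give or take 1.5 kcal/mol, that span's farthest reach from its median; that margin is on the change of level alone. Applied to this step, the rule turns -59.0 kcal/mol into -67.0 kcal/mol (less 8.0 kcal/mol), against -65.8 kcal/mol at B3LYP-D3(BJ)/def2-SVP, 1.2 kcal/mol away, inside the margin.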